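`C=C(C)[S:2]C.C[C:7](=[O:3])[O:4][OH:8]`

As drawn, S2 in `C=C(C)SC` carries two carbon substituents: a methyl group, and a vinylic carbon that bears a second methyl group and a terminal methylene. In the peracid `C[C:7](=[O:3])[O:4][OH:8]`, the chain runs from a methyl group through the carbonyl carbon C7, double-bonded to O3, to O4 and on to O8, which carries H8. O4 and O8 make up the peroxide link, with O4 attached to C7 and O8 as the outer oxygen. The labelled step is `C=C(C)[S:2]C.C[C:7](=[O:3])[O:4][OH:8]>>C=C(C)[S@:2](C)=[O:8].C[C:7]([OH:3])=[O:4]`. The step drawn here, read from left to right, is an oxidation of a sulfide or thiophene at sulfur by a peracid.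

Two bonds form and two break. S2 and O8 are the atoms of the new sulfur-oxygen bond: S2-O8 forms, and O8-O4 breaks in the same step. O8 also gives up its hydrogen: O8-H8 breaks and H8-O3 forms, placing H8 on the former carbonyl oxygen. Between C7 and its two oxygens the drawn bond orders swap: C7-O3 drops to a single bond, and O4-C7 rises to a double bond. The methyl group on C7 and the carbon substituents on S2 stand outside these changes, and the vinylic carbon keeps its double bond to the methylene as drawn. The product `C=C(C)[S@:2](C)=[O:8]` has S2 doubly bonded to O8 and is drawn with a defined configuration at S2; `C[C:7](=[O:4])[OH:3]` is a carboxylic acid in which O4 is the carbonyl oxygen on C7 and O3 bears the former H8.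

The geometries come from B3LYP-D3(BJ)/def2-SVP; the barriers, electronic energies in the gas phase, count from the separated molecules. Between B3LYP-D3(BJ)/def2-SVP and ωB97M-V/def2-TZVP this step's barrier moves by +10.8 kcal/mol: from 4.6 kcal/mol to 15.4 kcal/mol. Among the 68 steps of its class computed alike the median move is +10.6 kcal/mol; between +9.8 kcal/mol and +12.3 kcal/mol lie eight of ten: this step lies inside that span. A next step of this class computed alike: its barrier at B3LYP-D3(BJ)/def2-SVP plus the class's median, give or take 1.7 kcal/mol, is what to expect at ωB97M-V/def2-TZVP: it held in eight of ten or more of these steps. For this step too the sum came within the allowance: 15.2 kcal/mol, 0.2 kcal/mol from its barrier at ωB97M-V/def2-TZVP; taken as it is, the barrier at B3LYP-D3(BJ)/def2-SVP misses that at ωB97M-V/def2-TZVP by 10.8 kcal/mol; this step is one of the 68 steps counted.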